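`CO/[CH:6]=[CH:4]/[CH:8]=[CH:7]/C.C/[CH:2]=[CH:5]/[N+](=O)[O-]`

C7 and C6 are the ends of the diene, C5 and C2 are the two carbons of the other double bond, and two new bonds have to join them. Either C7-C5 forms and C6-C2 forms, or C7-C2 forms and C6-C5 forms. No bond breaks. In both pairings C7-C8 drops to a single bond, C4-C6 drops to a single bond, C5-C2 drops to a single bond, and C8-C4 rises to a double bond.

I write the partners out. The diene is `CO/[CH:6]=[CH:4]/[CH:8]=[CH:7]/C`, with the methoxy group on C6 and a methyl group on C7. The other partner is `C/[CH:2]=[CH:5]/[N+](=O)[O-]`, with the nitro group on C5 and a methyl group on C2. I read one pairing off the drawn reaction: `CO/[CH:6]=[CH:4]/[CH:8]=[CH:7]/C.C/[CH:2]=[CH:5]/[N+](=O)[O-]>>CO[C@@H:6]1[CH:4]=[CH:8][C@H:7](C)[C@@H:5]([N+](=O)[O-])[C@@H:2]1C`. There C7 ends up bonded to the nitro carbon, C5, and C6 to the methyl-bearing C2. The other pairing reads `CO/[CH:6]=[CH:4]/[CH:8]=[CH:7]/C.C/[CH:2]=[CH:5]/[N+](=O)[O-]>>CO[C@@H:6]1[CH:4]=[CH:8][C@H:7](C)[C@@H:2](C)[C@@H:5]1[N+](=O)[O-]`, with C7 bonded to C2 and C6 bonded to C5. The nitro carbon now stands next to C6. In both products the ring has six atoms, with the remaining double bond between C4 and C8.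

Each pairing comes in two forms. Path 4 is the exo form of the C7-C5 pairing, and path 3 is the endo form, ending in `CO[C@@H:6]1[CH:4]=[CH:8][C@H:7](C)[C@H:5]([N+](=O)[O-])[C@H:2]1C`. Path 1 is the endo form of the C7-C2 pairing, and path 2 is the exo form, ending in `CO[C@H]1C=C[C@@H](C)[C@@H](C)[C@@H]1[N+](=O)[O-]`. That makes four paths from the same two molecules.

Three things are open. How do the two new bonds compare at each transition state? How high is each barrier? What goes along with the barrier across the four?

Two conventions come now. By bond order is meant the Wiberg bond order in the IAO basis, by charge the IAO charge, at B3LYP-D3(BJ)/def2-SVP. Barriers are counted from the separated molecules; unless something else is named they are given in electronic energy, in the gas phase, at ωB97M-V/def2-TZVP//B3LYP-D3(BJ)/def2-SVP.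

Path 4 comes now. The reacting atoms form a ring of six atoms at its transition state, as on all four paths. C7-C5 at the transition state of path 4, 2.33 Å, is longer than C6-C2, 2.11 Å. For this exo path the calculation gives a barrier on path 4 of 15.9 kcal/mol in electronic energy above the separated molecules at ωB97M-V/def2-TZVP//B3LYP-D3(BJ)/def2-SVP in the gas phase.

Next, path 1, the endo path of the other pairing. C6-C5 at the transition state of path 1, 2.52 Å, is longer than C7-C2, 2.02 Å. Which bond has come further here? At the transition state of path 1, C6-C5 is less advanced than C7-C2. This endo path comes to a barrier on path 1 of 14.9 kcal/mol in electronic energy above the separated molecules at ωB97M-V/def2-TZVP//B3LYP-D3(BJ)/def2-SVP in the gas phase.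

Back to the C7-C5 pairing, now endo. C7-C5 at the transition state of path 3, 2.25 Å, is longer than C6-C2, 2.15 Å. This endo path has a barrier on path 3 of 17.1 kcal/mol in electronic energy above the separated molecules at ωB97M-V/def2-TZVP//B3LYP-D3(BJ)/def2-SVP in the gas phase.

That leaves path 2, the exo path of the C7-C2 pairing. C7-C2 at the transition state of path 2, 2.01 Å, is shorter than C6-C5, 2.60 Å. Which of its bonds has come further? C7-C2 is further along than C6-C5 at the transition state of path 2. This exo path has a barrier on path 2 of 14.5 kcal/mol in electronic energy above the separated molecules at ωB97M-V/def2-TZVP//B3LYP-D3(BJ)/def2-SVP in the gas phase. The transition state is early in all four paths.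

Now I set the barriers side by side. The barrier in electronic energy above the separated molecules at ωB97M-V/def2-TZVP//B3LYP-D3(BJ)/def2-SVP in the gas phase of path 2 and that of path 1 lie 0.4 kcal/mol apart, which counts as about the same. Path 2 and path 1 lie too close to name a winner. Across the series, the highest barrier in electronic energy above the separated molecules at ωB97M-V/def2-TZVP//B3LYP-D3(BJ)/def2-SVP in the gas phase in the series is 17.1 kcal/mol, on path 3.

Next I look at the products. In rising order of the reaction energy in electronic energy between the separate, relaxed molecules of the two sides at ωB97M-V/def2-TZVP//B3LYP-D3(BJ)/def2-SVP in the gas phase: path 4, -43.9 kcal/mol; path 2, -42.2 kcal/mol, and path 3, -41.5 kcal/mol, about the same; path 1, -40.4 kcal/mol. Does the reaction energy go along with the barrier here?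

Among the four paths, in two of the three pairs that differ in both, the lower barrier in electronic energy above the separated molecules at ωB97M-V/def2-TZVP//B3LYP-D3(BJ)/def2-SVP in the gas phase goes with the higher reaction energy between the separate, relaxed molecules of the two sides, in the other one with the lower: the two do not go one way together; in one further pair the barrier differs though the reaction energy does not.

Now C6, the carbon with the methoxy group, at the transition state. In rising order of the charge on C6 at the transition state: path 3, 0.08 e, and path 4, 0.09 e, about the same; path 1, 0.12 e, and path 2, 0.13 e, about the same. Does the charge on C6 go along with the barrier here?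

Among the four paths, in every pair that differs in both, the lower barrier in electronic energy above the separated molecules at ωB97M-V/def2-TZVP//B3LYP-D3(BJ)/def2-SVP in the gas phase goes with the more positive charge on C6 at the transition state; in one further pair the barrier differs though that charge does not.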